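`C=C[N:2]=[N+:4]=[N-:5].FC(F)C[C:8]#[CH:1]>>C=C[n:2]1[n:4][n:5][cH:1][c:8]1CC(F)F`

`CC(C)(C)[N:2]=[N+:4]=[N-:5].FC(F)C[C:8]#[CH:1]>>CC(C)(C)[n:2]1[n:4][n:5][cH:1][c:8]1CC(F)F`

Each of the two reactions drawn here, read from left to right, is a 1,3-dipolar cycloaddition of an azide to an alkyne.

The single change between the two structures is the group on N2: a vinyl group in the vinyl member, a tert-butyl group in the tert-butyl member. The azide of the vinyl member is vinyl azide, and that of the tert-butyl member is tert-butyl azide. Each is drawn as a chain of three nitrogen atoms, N2, N4 and N5, with a formal positive charge on N4 and a formal negative charge on the free end, N5. The partner is the same terminal alkyne in both members: C1 carries a hydrogen, and C8 carries a methylene group that leads on to a difluoromethyl end. In both reactions two bonds form, N2-C8 and N5-C1, and none is drawn as breaking. The varied group stands on a reacting atom: N2 is one end of the new bond N2-C8. Each product is a triazole, a five-membered ring of N2, N4, N5, C1 and C8. In that ring the varied group stands on N2, the difluoroethyl chain stands on the neighbouring atom C8, and C1 keeps its hydrogen. The double bond of the vinyl group is still drawn in the product of the vinyl member.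

A gap is called only where it is larger than 1.0 kcal/mol; both media use one set of geometries, optimised in the gas phase; every barrier below is an electronic energy at B3LYP-D3(BJ)/def2-SVP; for either member a barrier is the height above the separated molecules.

For the vinyl member the barrier in the gas phase is 14.0 kcal/mol, for the tert-butyl member it is 14.8 kcal/mol, a gap of 0.8 kcal/mol: too close to call.

In a conductor-like polarizable continuum model of acetonitrile the calculation gives 15.4 kcal/mol for the vinyl member and 16.5 kcal/mol for the tert-butyl member; the vinyl member's is the lower by 1.1 kcal/mol.

Between the gas phase and the conductor-like model of acetonitrile the two barriers move by +1.4 kcal/mol (the vinyl member) and +1.7 kcal/mol (the tert-butyl member); the gap between the two, counted as the tert-butyl member's barrier less the vinyl member's, changes from +0.8 kcal/mol to +1.1 kcal/mol, by 0.3 kcal/mol.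

For the 420 pairs counted in this class, which 327 reactions make up, a single barrier moves by a median of 2.0 kcal/mol, the gap of a pair by a median of 0.3 kcal/mol, signs left aside; eight of ten gaps stay within 0.8 kcal/mol; 226 of the pairs have a gap that is called in the gas phase: in the conductor-like model of acetonitrile the order is kept in 185 of these, turned round in none and too close to call in 41; the count takes in this pair too.

As for a further pair of this class, carry the gap over from the gas phase to the conductor-like model of acetonitrile unchanged and allow 0.8 kcal/mol, which covers eight cases of ten; against a gap's 0.3 kcal/mol, a barrier's own median move is 2.0 kcal/mol: twice as much or more; how true the continuum model is lies outside these numbers.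

The gap of this pair moves by 0.3 kcal/mol, which lies within the 0.8 kcal/mol that covers eight cases of ten; and an order that cannot be called in the gas phase is called in the conductor-like model of acetonitrile: the lower barrier is the vinyl member's.

How often such an estimate holds was counted on some computed cases of the class; for further cases it may hold less often.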